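The bonds of this step change in a ring of five atoms at the saddle point, and the reaction as drawn names them: `C=CC[N+:1](=[CH2:8])[O-:6].c1cncc([C:7]#[CH:3])c1>>C=CC[N:1]1[CH2:8][CH:3]=[C:7](c2cccnc2)[O:6]1`. As drawn, from left to right, this step is a 1,3-dipolar cycloaddition of a nitrone to an alkyne.

The nitrone `C=CC[N+:1](=[CH2:8])[O-:6]` is built around a nitrogen, N1, with a formal plus charge. N1 carries three groups as drawn: a methylene carbon, C8, joined by a double bond; an oxygen, O6, joined by a single bond and bearing a formal minus charge; and an allyl group, joined through its own methylene carbon. That allyl group ends in a carbon-carbon double bond, which lies outside the reacting atoms and is drawn unchanged in the product. C8 bears two hydrogens.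

The alkyne `[CH:3]#[C:7]c1cccnc1` is a pyridine with an ethynyl group on the ring carbon meta to the ring nitrogen. Its triple bond joins C3 and C7. C3 is the terminal carbon and bears one hydrogen, while C7 bears the pyridine ring. The six-membered pyridine ring takes part in no bond change.

Two bonds form in this step, and each joins one molecule to the other. C8-C3 forms between the methylene carbon of the nitrone and the terminal carbon of the alkyne. O6-C7 forms between the nitrone oxygen and the alkyne carbon that bears the pyridine ring. C8-N1 drops to a single bond. C3-C7 is a triple bond on the left of the arrow and a double bond on the right. N1-O6 is drawn as a single bond on both sides.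

The product `C=CC[N:1]1[CH2:8][CH:3]=[C:7](c2cccnc2)[O:6]1` has a new ring through N1, C8, C3, C7 and O6, and neither N1 nor O6 carries a formal charge. The allyl group stays on N1, C7 keeps the pyridine ring, and C3 and C8 keep their hydrogens.

B3LYP-D3(BJ)/def2-SVP for energies, geometries and harmonic frequencies alike, ideal gases at 298.15 K and 1 atm each; in this class two molecules meet at the saddle point, and barriers count from the separated molecules. A Gibbs free energy of activation adds to the electronic barrier the changes in zero-point energy, thermal enthalpy and, times minus the temperature, entropy. 6.1 kcal/mol in electronic energy, 19.4 kcal/mol in free energy: a correction of +13.3 kcal/mol. The entropy term alone comes to +12.6 kcal/mol: at the saddle point two molecules move as one unit, and free motion has turned into vibration. In the 201 reactions counted for this class the median correction is +13.1 kcal/mol, four in five from +12.0 kcal/mol to +14.2 kcal/mol; here it lies inside that range. For a further reaction of the class: its electronic barrier plus 13.1 kcal/mol, margin 1.1 kcal/mol: enough in at least four of five counted reactions. This reaction's own sum, 19.2 kcal/mol, misses the computed 19.4 kcal/mol by 0.2 kcal/mol: inside the margin.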